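Three methyl groups and one amino group sit on or next to the reacting atoms of `C/[N:6]=[CH:4]/C.C/[N:8]=[CH:2]\N>>C[N:8]1[CH:2](N)[N:6](C)[CH:4]1C`. A class means here the same pattern of bonds that form, break or change their order, between the same elements; its members are steps of two public data sets, computed anew.

What is each molecule? The molecule `C/[N:6]=[CH:4]/C` is an imine, with its double bond between C4 and N6. N6 carries a methyl group, and C4 carries a methyl group and a hydrogen. The partner `C/[N:8]=[CH:2]\N` is an amidine, with its double bond between C2 and N8. N8 carries a methyl group, and C2 carries a hydrogen and an amino group. The nitrogen of that amino group is joined to C2 by a single bond and bears no label.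

Which atoms meet? Each labelled carbon meets the labelled nitrogen of the other molecule. C2 of the amidine bonds to N6 of the imine, and C4 of the imine bonds to N8 of the amidine.

Which bonds change? Two bonds form: C2-N6 and N8-C4. C2-N8 drops to a single bond, and C4-N6 drops to a single bond. The amino group stays on C2 as drawn, and each methyl group stays on the atom that carried it. No atom leaves either molecule.

What is new in the product? Neither reactant holds a ring, and the product `C[CH:4]1[N:8](C)[CH:2](N)[N:6]1C` holds a four-membered ring of alternating carbon and nitrogen atoms, joined by single bonds. C2 now bears N6, N8, a hydrogen and the amino group. C4 now bears N6, N8, a hydrogen and a methyl group. N6 and N8 each bear C2, C4 and a methyl group.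

Both barriers are electronic energies in the gas phase, counted from the separated molecules, on geometries from B3LYP-D3(BJ)/def2-SVP. At M06-2X/def2-TZVP this step's barrier is 43.3 kcal/mol, at ωB97M-V/def2-TZVP 42.1 kcal/mol: a move by -1.2 kcal/mol. Among the 31 steps of its class computed alike the median move is -1.2 kcal/mol; between -1.6 kcal/mol and -0.9 kcal/mol lie eight of ten: this step lies inside that span. A next step of this class computed alike: its barrier at M06-2X/def2-TZVP plus the class's median, give or take 0.4 kcal/mol, is what to expect at ωB97M-V/def2-TZVP: it held in eight of ten or more of these steps. On this step itself 43.3 kcal/mol with the median added gives 42.1 kcal/mol, 0.0 kcal/mol from the 42.1 kcal/mol at ωB97M-V/def2-TZVP: within that allowance; taken as it is, the barrier at M06-2X/def2-TZVP misses that at ωB97M-V/def2-TZVP by 1.2 kcal/mol; this step is itself among the 31 steps counted.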